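`N#Cc1ccc[c:7]([CH-:9][O:2][CH2:8][CH:6]=[CH2:5])c1`

We start with what is drawn. The negative charge sits on C9, a carbon that carries one hydrogen and stands between the oxygen O2 and the ring carbon C7. The ring bears a cyano group meta to C7. On the other side of O2 we have C8, then C6, then C5, with a double bond between C6 and C5. We write the step out: `N#Cc1ccc[c:7]([CH-:9][O:2][CH2:8][CH:6]=[CH2:5])c1>>N#Cc1ccc[c:7]([C@@H:9]([CH2:5][CH:6]=[CH2:8])[O-:2])c1`. The step drawn here, read from left to right, is a [2,3]-Wittig rearrangement. Reading the two sides, we see that C5-C9 forms and C8-O2 breaks, C5-C6 drops to a single bond, C6-C8 rises to a double bond, and the formal charge ends up on O2.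

How high should the climb be? The forecaster reasoned that the ring would spread the charge on C9 and stabilise the reactant. The forecaster judged the help of the meta cyano group to be moderate. It reasoned that part of this stabilisation would be given up at the transition state, so the barrier should stand above that of a bare carbanion. And where should the step lead? The forecaster judged the exchange of bonds to be roughly a wash. It reasoned that oxygen would carry negative charge better than the stabilised carbon, so the step should be clearly downhill.

We need a convention before any energy goes on the board: unless something else is named, an energy here is an electronic energy at ωB97M-V/def2-TZVP on geometries from B3LYP-D3(BJ)/def2-SVP in the gas phase and a barrier is counted from the reactant at its lowest located minimum. Taking the bare electronic energy, the calculation finds a barrier of 13.0 kcal/mol at ωB97M-V/def2-TZVP//B3LYP-D3(BJ)/def2-SVP in the gas phase, in electronic energy, above the reactant at its lowest located minimum. The blind forecast of 12.0 kcal/mol for the barrier in electronic energy above the reactant at its lowest located minimum at ωB97M-V/def2-TZVP//B3LYP-D3(BJ)/def2-SVP in the gas phase lies 1.0 kcal/mol under the calculated value and counts as a hit.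

Now we walk through the kinds of energy. Zero-point energy brings a barrier of 11.9 kcal/mol at ωB97M-V/def2-TZVP//B3LYP-D3(BJ)/def2-SVP in the gas phase, in electronic energy with zero-point energy, above the reactant at its lowest located minimum. With enthalpy we write a barrier of 11.7 kcal/mol at ωB97M-V/def2-TZVP//B3LYP-D3(BJ)/def2-SVP in the gas phase, in enthalpy, above the reactant at its lowest located minimum. The free energy of activation is the Gibbs energy of the transition state minus that of the reactant, the quantity that enters the rate of the step. Free energy enters as a barrier of 12.5 kcal/mol at ωB97M-V/def2-TZVP//B3LYP-D3(BJ)/def2-SVP in the gas phase, in free energy (harmonic, 1 atm), above the reactant at its lowest located minimum. The low modes enter as a barrier of 12.3 kcal/mol at ωB97M-V/def2-TZVP//B3LYP-D3(BJ)/def2-SVP in the gas phase, in free energy (low modes after Grimme, 1 atm), above the reactant at its lowest located minimum. The standard state comes next, with a barrier of 12.5 kcal/mol at ωB97M-V/def2-TZVP//B3LYP-D3(BJ)/def2-SVP in the gas phase, in free energy (harmonic, 1 M), above the reactant at its lowest located minimum and a barrier of 12.3 kcal/mol at ωB97M-V/def2-TZVP//B3LYP-D3(BJ)/def2-SVP in the gas phase, in free energy (low modes after Grimme, 1 M), above the reactant at its lowest located minimum.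

Every count up to here starts from the reactant at its lowest located minimum. The minimum at the reactant end of the path is a starting point of its own, with a barrier of 11.2 kcal/mol at ωB97M-V/def2-TZVP//B3LYP-D3(BJ)/def2-SVP in the gas phase, in electronic energy, above the minimum at the reactant end of the path.

Where does the step lead? The path ends with a -21.5 kcal/mol reaction energy at ωB97M-V/def2-TZVP//B3LYP-D3(BJ)/def2-SVP in the gas phase, in electronic energy, between the minima at the two ends of the path. We also note a -17.6 kcal/mol reaction energy at B3LYP-D3(BJ)/def2-SVP in the gas phase, in electronic energy, between the minima at the two ends of the path. The board also holds a -22.0 kcal/mol reaction energy at ωB97M-V/def2-TZVP//B3LYP-D3(BJ)/def2-SVP in the gas phase, in electronic energy, between the reactant and the product, each at its lowest located minimum. The blind forecast of -25.0 kcal/mol for the reaction energy in electronic energy between the reactant and the product, each at its lowest located minimum at ωB97M-V/def2-TZVP//B3LYP-D3(BJ)/def2-SVP in the gas phase lies 3.0 kcal/mol under the calculated value.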